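`CC[C:9]#[N+:8][S-:3].FC(F)(F)[C:4]#[CH:7]>>CC[c:9]1[n:8][s:3][cH:7][c:4]1C(F)(F)F`

`Fc1ccccc1[C:9]#[N+:8][S-:3].FC(F)(F)[C:4]#[CH:7]>>Fc1ccccc1-[c:9]1[n:8][s:3][cH:7][c:4]1C(F)(F)F`

As drawn, from left to right, either reaction is a 1,3-dipolar cycloaddition of a nitrile sulfide to an alkyne.

Same in both: the alkyne, the atoms that react and the kind of ring in the product. The alkyne is a terminal one: C7 carries the hydrogen, C4 carries the trifluoromethyl group, and a triple bond joins C4 to C7. The other partner is the nitrile sulfide, a chain of three atoms, C9, N8 and S3, with a triple bond between C9 and N8, a formal plus charge on N8 and a formal minus charge on S3. Two bonds form, C9-C4 and S3-C7, and none breaks. Each end of the chain, C9 and S3, takes one alkyne carbon, so a five-membered ring closes through S3, N8, C9, C4 and C7. C9-N8 and C4-C7 are triple bonds in the reactants and ring bonds in the product.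

The one change is the group on C9. That atom gains a bond, so the group stands directly on a reacting atom. In the ethyl member it is an ethyl group, bonded to C9 through its methylene carbon. In the 2-fluorophenyl member it is a benzene ring bonded to C9 through one ring carbon, with a fluorine on the adjacent ring carbon. Both products are isothiazoles, with the hydrogen on C7, the trifluoromethyl group on C4 and the member's own group on C9.

Both levels are asked on one set of geometries, optimised at B3LYP-D3(BJ)/def2-SVP; the kind of energy and the medium stay the same throughout: electronic energy, in the gas phase; the zero of both barriers is the separated molecules; a gap is called only where it is larger than 1.0 kcal/mol.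

The ethyl member comes to a barrier of 6.6 kcal/mol at M06-2X/def2-TZVP, the 2-fluorophenyl member to one of 8.5 kcal/mol; the gap is 1.9 kcal/mol, and the lower barrier is the ethyl member's.

At ωB97M-V/def2-TZVP, the ethyl member has a barrier of 5.4 kcal/mol and the 2-fluorophenyl member one of 6.3 kcal/mol: 0.9 kcal/mol apart, and so too close to call.

The barriers move by -1.2 kcal/mol for the ethyl member and by -2.2 kcal/mol for the 2-fluorophenyl member between M06-2X/def2-TZVP and ωB97M-V/def2-TZVP; with its sign, as the 2-fluorophenyl member's barrier less the ethyl member's, the gap reads +1.9 kcal/mol and then +0.9 kcal/mol: a move of 1.0 kcal/mol.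

Taking the counted pairs of the class together, 363 pairs of 281 reactions, the median size of a barrier's move is 1.9 kcal/mol, that of a gap's move 0.1 kcal/mol; 0.4 kcal/mol or less holds for eight of ten gaps; among the 131 pairs with a called gap at M06-2X/def2-TZVP the order is the same at ωB97M-V/def2-TZVP for 108, the other way round for none and too close to call for 23; this pair is among those counted.

Should a further pair of this class come up, the gap at ωB97M-V/def2-TZVP is estimated as the gap at M06-2X/def2-TZVP, plus or minus 0.4 kcal/mol in eight cases of ten; a barrier by itself moves by 1.9 kcal/mol in the median, at least twice as far as a gap (0.1 kcal/mol); none of these numbers says how accurate either level is.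

This pair's own move of the gap, 1.0 kcal/mol, lies beyond the 0.4 kcal/mol of eight in ten; the pair's order, called at M06-2X/def2-TZVP, comes too close to call at ωB97M-V/def2-TZVP.

How often such an estimate holds was counted on some computed cases of the class; for further cases it may hold less often.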